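`[H]/N=[C:5]([CH:4]=O)\[C:9](N)=[C:3](/C)N`

Two bonds change as drawn: C3-C4 forms and C5-C4 breaks. In the reactant `[H]/N=[C:5]([CH:4]=O)\[C:9](N)=[C:3](/C)N` the formyl carbon C4 is attached to the imine carbon C5, C5 is attached to C9, and C9 is joined to C3 by a double bond; C3 carries a methyl group and an amino group. In the product `C[C:3](N)([CH:4]=O)[C:9](N)=[C:5]=N` the formyl group stands on C3, which now has four single bonds. The step is thus a migration of the formyl group along the carbon chain, from one end of the three-carbon unit to the other. In the drawn structures C9-C3 drops to a single bond and C9-C5 rises to a double bond, so that C5 ends up doubly bonded on both sides, to C9 and to nitrogen. At the saddle point the reacting atoms C3, C4, C5 and C9 form a ring of four atoms. The whole change reads `[H]/N=[C:5]([CH:4]=O)\[C:9](N)=[C:3](/C)N>>C[C:3](N)([CH:4]=O)[C:9](N)=[C:5]=N`.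

The saddle point and the minima on both sides of it were optimised at B3LYP-D3(BJ)/def2-SVP; the other levels are single points on these geometries. How high is the barrier of this migration, and how does the number move when the level changes? As a convention for what comes next, barriers are counted from the minimum at the reactant end of the path; unless something else is named they are given in electronic energy, in the gas phase, at B3LYP-D3(BJ)/def2-SVP. For the formyl migration the calculation gives a 54.4 kcal/mol barrier in electronic energy above the minimum at the reactant end of the path at B3LYP-D3(BJ)/def2-SVP in the gas phase. The next level gives a 54.6 kcal/mol barrier in electronic energy above the minimum at the reactant end of the path at B3LYP/def2-SVP//B3LYP-D3(BJ)/def2-SVP in the gas phase. The third level gives a 53.1 kcal/mol barrier in electronic energy above the minimum at the reactant end of the path at ωB97M-V/def2-TZVP//B3LYP-D3(BJ)/def2-SVP in the gas phase.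

What is the energy of the product minimum relative to the reactant minimum? The calculation gives a reaction energy in electronic energy between the minima at the two ends of the path at B3LYP-D3(BJ)/def2-SVP in the gas phase that comes to 18.8 kcal/mol. The second level gives a reaction energy in electronic energy between the minima at the two ends of the path at B3LYP/def2-SVP//B3LYP-D3(BJ)/def2-SVP in the gas phase that comes to 19.1 kcal/mol. The third level gives a reaction energy in electronic energy between the minima at the two ends of the path at ωB97M-V/def2-TZVP//B3LYP-D3(BJ)/def2-SVP in the gas phase that comes to 15.4 kcal/mol.

Now the shifts of the barrier against the level of the geometry, in the same order. According to the calculation, in electronic energy in the gas phase, the change from B3LYP-D3(BJ)/def2-SVP to B3LYP/def2-SVP//B3LYP-D3(BJ)/def2-SVP moves the barrier, counted from the minimum at the reactant end of the path, by 0.2 kcal/mol, which counts as about the same. For the third level, in electronic energy in the gas phase, the change from B3LYP-D3(BJ)/def2-SVP to ωB97M-V/def2-TZVP//B3LYP-D3(BJ)/def2-SVP lowers the barrier, counted from the minimum at the reactant end of the path, by 1.3 kcal/mol.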